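`C[C:2](C)=[N+:1]=[N-:4].C/[CH:7]=[CH:8]/C>>C[C:2]1(C)[N:1]=[N:4][C@H:8](C)[C@H:7]1C`

`C[C:2](C)=[N+:1]=[N-:4].CS/[CH:8]=[CH:7]/C>>CS[C@@H:8]1[N:4]=[N:1][C:2](C)(C)[C@H:7]1C`

Each of the two reactions drawn here, read from left to right, is a 1,3-dipolar cycloaddition of a diazo compound to an alkene.

The single change between the two structures: the group on C8 of the alkene is a methyl group in the methyl member and a methylthio group in the methylthio member. Everything else is shared. The diazo partner is the same in both, a chain of C2, N1 and N4, with two methyl groups on C2, a formal plus charge on N1 and a formal minus charge on N4. The alkene is trans in both members; its two carbons are C7 and C8, and C7 carries a methyl group. Two bonds form, C2-C7 and N4-C8, and none is drawn as breaking. C2-N1 drops to a single bond, and C7-C8 drops to a single bond. The changed group sits directly on a reacting atom: C8 gains a bond, to N4, and the group stays on C8 in the product. Each product is a five-membered ring running C2, N1, N4, C8, C7, with a double bond between N1 and N4. C2 still carries its two methyl groups there, and C7 and C8 are stereocentres, each with one hydrogen. The two formal charges are gone.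

The numbers compared are barriers at B3LYP-D3(BJ)/def2-SVP in the gas phase; a barrier means, for both members, the height above the separated molecules; both kinds of energy rest on the geometries computed at B3LYP-D3(BJ)/def2-SVP, and the harmonic frequencies are computed there too; at 1.0 kcal/mol or less a gap counts as too close to call; 298.15 K and 1 atm, ideal gas, are the conditions of the free energies; from two separated molecules a barrier in free energy also counts the free motion that is lost when the two move as one at the saddle point, which the electronic energy leaves out.

In electronic energy the calculation gives 12.2 kcal/mol for the methyl member and 9.3 kcal/mol for the methylthio member; the methylthio member's is the lower by 2.9 kcal/mol.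

In free energy the barrier is 26.3 kcal/mol for the methyl member and 24.2 kcal/mol for the methylthio member; the gap is 2.1 kcal/mol, and the lower barrier is the methylthio member's.

The barriers move by +14.1 kcal/mol for the methyl member and by +14.9 kcal/mol for the methylthio member between electronic energy and free energy; the methylthio member's barrier less the methyl member's makes a gap of -2.9 kcal/mol before the change and of -2.1 kcal/mol after, a move of 0.8 kcal/mol.

With 122 pairs of 139 reactions of this class counted, the median size of a barrier's move is 13.7 kcal/mol, that of a gap's move 0.5 kcal/mol; 1.0 kcal/mol or less holds for eight of ten gaps; of the 102 pairs whose gap is called in electronic energy, the order is kept in free energy by 99, turned round by none and too close to call for 3; this pair is among those counted.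

Where a further pair of the class comes in, the gap in free energy is estimated as the gap in electronic energy, plus or minus 1.0 kcal/mol in eight cases of ten; a barrier by itself moves by 13.7 kcal/mol in the median, at least twice as far as a gap (0.5 kcal/mol); what is counted is how the change of the kind of energy carries through a pair, not the error of the harmonic treatment.

Worked on this pair: a move of 0.8 kcal/mol, within the 1.0 kcal/mol that eight of ten keep; the order of the two holds, with the methylthio member the lower in electronic energy as in free energy.

How often such an estimate holds was counted on some computed cases of the class; for further cases it may hold less often.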